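Question: for the step `CO[C@H:3]([CH:1]=[CH2:7])[C@@H:5](C(F)(F)F)[CH:9]=[CH2:4]>>CO/[CH:3]=[CH:1]\[CH2:7][CH2:4]/[CH:9]=[CH:5]/C(F)(F)F`, how high is the barrier, how long are the two bonds that form or break at the transition state, and where along the path does that transition state stand?

The forecaster pictured one concerted event in which C7 and C4 would join and C3-C5 would open. As drawn, C3 carries the methoxy group and C5 the trifluoromethyl group, so both substituents stand on the carbons of the bond that breaks. C7 and C4 are the unsubstituted methylene ends of the two alkenes, and the new bond C7-C4 links them. C1-C3 and C5-C9 rise to double bonds, while C7-C1 and C9-C4 drop to single bonds. In the product the methoxy group therefore sits on the alkene carbon C3, and the trifluoromethyl group sits on the alkene carbon C5.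

The forecaster reasoned that the central bond would be polarized, with a donor-bearing carbon at one end and an acceptor-bearing carbon at the other. The forecaster expected the conjugated enol ether and the trifluoromethyl-substituted alkene of the product to make the step clearly downhill. It reasoned that such a step should carry a barrier below that of the unsubstituted parent diene.

The lengths came from the same substituents. The forecaster argued that they should stabilize partial charge and partial radical character on C3 and C5. It inferred that the six-membered array would open up at its breaking end. The forecaster expected C3-C5 to stretch well beyond the usual symmetric value. It expected C7-C4 between its two unsubstituted terminal carbons to stay at a more typical distance. The forecaster judged that bond breaking and bond making would be about equally advanced at the saddle point. It assumed that the asymmetry would come from substituent polarization and not from a shift along the path. The forecaster concluded that the transition state would be central.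

The step drawn here, read from left to right, is a Cope rearrangement.

What follows is electronic energy at ωB97M-V/def2-TZVP on geometries from B3LYP-D3(BJ)/def2-SVP in the gas phase, with each barrier counted from the minimum at the reactant end of the path, wherever nothing else is named. The calculation puts the step at a barrier of 36.6 kcal/mol at ωB97M-V/def2-TZVP//B3LYP-D3(BJ)/def2-SVP in the gas phase, in electronic energy, above the minimum at the reactant end of the path. The blind forecast of 29.0 kcal/mol for the barrier in electronic energy above the minimum at the reactant end of the path at ωB97M-V/def2-TZVP//B3LYP-D3(BJ)/def2-SVP in the gas phase proved 7.6 kcal/mol too low.

The geometry comes next. The six reacting atoms form a ring in the calculated transition state, and that ring is a chair. The breaking bond starts from C3-C5 measuring 1.55 Å at the reactant end of the path, and the optimised saddle point has C3-C5 measuring 2.19 Å at the transition state. The forecast of 2.20 Å for C3-C5 proved 0.01 Å too long, which counts as a hit.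

The new bond is the other half of the question: the same structure holds C7-C4 measuring 2.27 Å, on the way to C7-C4 measuring 1.55 Å at the product end of the path. The blind forecast of 2.00 Å for C7-C4 at the transition state proved 0.27 Å too short.

This structure has a single imaginary frequency of 445i cm-1, and along the path the bonds change in one stage. C7-C4 makes up 57% of the stretching of the two forming and breaking bonds in the imaginary mode, and C3-C5 makes up 43% of the stretching of the two forming and breaking bonds in the imaginary mode.

How far each bond has come is a matter of electron count between the atoms. By bond order is meant the Wiberg bond order in the IAO basis, by charge the IAO charge, at B3LYP-D3(BJ)/def2-SVP. The two bonds that form and break stand at a bond order of 0.35 for C7-C4 at the transition state and a bond order of 0.39 for C3-C5. Next around the ring come a bond order of 1.33 for C1-C3 and a bond order of 1.36 for C5-C9. The same structure also has a bond order of 1.54 for C7-C1 and a bond order of 1.54 for C9-C4. Measured between the two ends of the path, C7-C4 has covered 36% of the way to its product bond order, and C3-C5 has covered 58% of the way to its product bond order. By this measure bond breaking is ahead of bond making, whereas the forecaster had expected the two to be about equally advanced. On average the two forming and breaking bonds stand at 47% of their change in bond order. The blind forecast that the transition state would be central holds: the transition state is central.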